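Student: Which bonds are made and broken when these two molecules meet, and what stands on each side of the step?

Tutor: The bonds to be made and broken, called by their atom labels, can be read from the step as drawn: `CC[CH:2]=[N+:8]=[N-:5].C[C:6]#[C:4]CC#N>>CC[C@H:2]1[N:8]=[N:5][C:6](C)=[C:4]1CC#N`.

The step drawn here, read from left to right, is a 1,3-dipolar cycloaddition of a diazo compound to an alkyne.

On the left stand two open-chain molecules. The first, `CC[CH:2]=[N+:8]=[N-:5]`, is a chain of three carbons ending in C2, with C2 doubly bonded to N8 and N5 at the far end of the nitrogen pair. N8 carries the formal plus charge and N5 the formal minus charge. The second, `C[C:6]#[C:4]CC#N`, is a nitrile with the C4-C6 triple bond in its chain. On the right stands one molecule, `CC[C@H:2]1[N:8]=[N:5][C:6](C)=[C:4]1CC#N`, a five-membered ring of C2, N8, N5, C6 and C4.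

Two bonds are new on that side: C2-C4 and N5-C6. No pair of bonded atoms comes apart entirely. C2-N8 drops to a single bond, and C4-C6 is a double bond in the ring. The formal charges on N8 and N5 are gone from the drawn product. Of the reacting carbons, C2 bears the ethyl group and one hydrogen, and it is a stereocentre in the ring as drawn. C4 bears the cyanomethyl group, and C6 bears the methyl group.

Energies, geometries and harmonic frequencies alike come from B3LYP-D3(BJ)/def2-SVP, gas phase; the class is one in which two molecules become one; both reaction energies are taken between the separate, relaxed molecules of the two sides, the reactant side's energy being taken off the product side's. The electronic reaction energy of this step, -57.4 kcal/mol, becomes -52.7 kcal/mol with zero-point energy: the correction amounts to +4.7 kcal/mol. Zero-point energy is what vibrations hold even at absolute zero; two molecules end as one, so free motion has turned into further vibrations, and the product side holds more zero-point energy. Leaving the class aside and counting all 22,029 computed steps in which two molecules become one, none larger than 28 non-hydrogen atoms, the corrections centre on a median of +4.5 kcal/mol, with four in five between +3.4 kcal/mol and +5.6 kcal/mol; where no class is known, add 4.5 kcal/mol to the electronic reaction energy and keep a margin of 1.1 kcal/mol. That margin comes from the classes counted, most of them cycloadditions, and holds less often outside them. The 479 steps counted for this class have their median correction at +4.5 kcal/mol, and four in five of the corrections lie between +3.7 kcal/mol and +5.4 kcal/mol; this step's own correction lies inside that range. For a further step of the class: add 4.5 kcal/mol to its electronic reaction energy to obtain the one with zero-point energy; margin 0.9 kcal/mol (how far that range reaches from its median); such a margin covers the correction alone and says nothing of how accurate either reaction energy is. Worked on this step, the rule by the count of molecules gives -52.9 kcal/mol; computed: -52.7 kcal/mol; 0.2 kcal/mol apart, inside the count's margin of 1.1 kcal/mol. By the class's rule the estimate is -57.4 kcal/mol plus 4.5 kcal/mol, or -52.9 kcal/mol: a gap of 0.2 kcal/mol to the computed -52.7 kcal/mol, inside that rule's margin of 0.9 kcal/mol; here the two rules come equally near.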